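Two cyano groups and a dimethylamino group sit on or next to the reacting atoms in the reaction as drawn: `N#C[C:7]#[N+:2][O-:1].CN(C)/[CH:3]=[CH:5]/C#N>>CN(C)[C@@H:3]1[C:7](C#N)=[N:2][O:1][C@H:5]1C#N`.

The step drawn here, read from left to right, is a 1,3-dipolar cycloaddition of a nitrile oxide to an alkene.

The nitrile oxide, `N#C[C:7]#[N+:2][O-:1]`, has its cyano group directly on C7. That carbon is joined by a triple bond to N2, which bears a formal positive charge, and N2 is joined to O1, which bears a formal negative charge. The alkene, `CN(C)/[CH:3]=[CH:5]/C#N`, carries the dimethylamino group on C3 and its cyano group on C5, and each of these two carbons has one hydrogen. The two groups are drawn on opposite sides of the C3-C5 double bond. The product side holds one molecule, `CN(C)[C@@H:3]1[C:7](C#N)=[N:2][O:1][C@H:5]1C#N`, with a ring of five atoms: C3, C7, N2, O1 and C5. Two bonds are new there. C7-C3 forms between the cyano-bearing carbon of the nitrile oxide and the amine-bearing carbon of the alkene, and O1-C5 forms between the oxygen and the cyano-bearing carbon of the alkene. No bond is lost outright as drawn. C7-N2 drops to a double bond, which lies inside the ring, and C3-C5 drops to a single bond. The formal charges on N2 and O1 are gone in the product. C3 and C5 are stereocentres there, each with its configuration specified in the drawn structure.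

The class is one in which two molecules become one; the geometries, the harmonic frequencies and the energies all come from one level, B3LYP-D3(BJ)/def2-SVP in the gas phase; the two reaction energies told here are taken between the separate, relaxed molecules of the two sides, as the product side's energy less the reactant side's; 298.15 K, every species an ideal gas at 1 atm. This step's reaction energy: -22.5 kcal/mol in electronic energy, -7.4 kcal/mol in free energy; the correction is +15.1 kcal/mol. +13.6 kcal/mol is the entropy term by itself: two freely moving molecules have become one, which trades translation and rotation for vibration; the rest of the correction, +1.5 kcal/mol, is zero-point energy and thermal enthalpy. Across all classes, over 22,021 computed steps in which two molecules become one (none larger than 28 non-hydrogen atoms), the middle one of the corrections is +18.1 kcal/mol; four in five stay between +16.1 kcal/mol and +19.7 kcal/mol; without a class to go by, the estimate is the electronic reaction energy plus 18.1 kcal/mol, give or take 2.0 kcal/mol. That margin comes from the classes counted, most of them cycloadditions, and does not hold for every class: many steps that join two molecules add only about 15 kcal/mol. Within the class, over 1,539 counted steps, the correction has its median at +17.3 kcal/mol; +15.4 kcal/mol to +18.5 kcal/mol holds four of five; this step lies under that range. The reaction energy in free energy of a further step of this class is estimated by its electronic reaction energy plus 17.3 kcal/mol, the margin being 1.9 kcal/mol, as far as that range reaches from the median; neither margin says how accurate a reaction energy is at this level: each measures the spread of the correction. For this step the count of molecules alone leads to -4.4 kcal/mol, the calculation to -7.4 kcal/mol: a gap of 3.0 kcal/mol, outside the count's margin of 2.0 kcal/mol. By the class's rule the estimate is -22.5 kcal/mol plus 17.3 kcal/mol, or -5.2 kcal/mol: a gap of 2.2 kcal/mol to the computed -7.4 kcal/mol, outside that rule's margin of 1.9 kcal/mol; here the class's rule comes nearer. On the same geometries the more reliable ωB97M-V/def2-TZVP gives this step an electronic reaction energy of -35.1 kcal/mol.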